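Student: Which bonds change when this nitrile imine meets this alkyne, and how high is the barrier?

Tutor: Let us begin with the groups on the reacting atoms, as the drawing gives them: `COC(=O)[C:3]#[N+:2][N-:1]C.CCC[C:9]#[C:5]C>>CCC[c:9]1[n:1](C)[n:2][c:3](C(=O)OC)[c:5]1C`.

The step drawn here, read from left to right, is a 1,3-dipolar cycloaddition of a nitrile imine to an alkyne.

In the nitrile imine, C3 carries a methyl ester group and is joined by a triple bond to N2, which bears the formal positive charge. N2 is bonded to N1, which bears the formal negative charge and a methyl group. The alkyne has its triple bond between C5 and C9, with a methyl group on C5 and a propyl group on C9. Two bonds form between the molecules: C3-C5 and N1-C9. The product contains a five-membered ring that runs from N1 through N2, C3, C5 and C9 and closes back on N1. C3-N2 and C5-C9, drawn as triple bonds on the left, are ring bonds on the right. The propyl group stands on the ring carbon beside the methylated nitrogen, and the methyl group from the alkyne stands on the ring carbon beside the one with the ester.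

The level is B3LYP-D3(BJ)/def2-SVP throughout, and the kind of energy is electronic; nothing was optimised in a solvent model: the gas-phase geometries are kept, and the energy in such a model is computed on them as they are; every barrier is taken from the separated molecules.

The barrier of this step is 6.0 kcal/mol in the gas phase, 7.3 kcal/mol in a conductor-like polarizable continuum model of toluene: the change of medium shifts the barrier by +1.3 kcal/mol.

Across the 341 steps counted in this class, the shifts centre on a median of +1.2 kcal/mol, with eight of ten inside +0.8 kcal/mol to +1.7 kcal/mol; this step belongs to those counted and lies within that span.

As for a further step of this class, the barrier in the conductor-like model of toluene is estimated as the one in the gas phase plus 1.2 kcal/mol; the margin that goes with the estimate is 0.5 kcal/mol (so far does the span reach from its median); the margin tells how well the one medium's barrier can stand in for the other's, nothing on the continuum model's accuracy.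

Carried out on this step, the rule gives 6.0 kcal/mol plus 1.2 kcal/mol, that is 7.2 kcal/mol; computed in the conductor-like model of toluene, the barrier is 7.3 kcal/mol; the two lie 0.1 kcal/mol apart, inside the margin; had nothing been added, 1.3 kcal/mol would lie between the two.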